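`C[CH:5]=[N+:8]=[N-:1].C/[N:9]=[CH:6]/CCC#N`

Start with the bonds to be made, C5-C6 and N1-N9, and with C5-N8 and C6-N9, each of which drops to a single bond, in this reaction: `C[CH:5]=[N+:8]=[N-:1].C/[N:9]=[CH:6]/CCC#N>>C[C@@H:5]1[N:8]=[N:1][N:9](C)[C@@H:6]1CCC#N`. The step drawn here, read from left to right, is a 1,3-dipolar cycloaddition of a diazo compound to an imine. What do you have on the left? The diazo compound `C[CH:5]=[N+:8]=[N-:1]` has the reacting chain C5, N8, N1: C5 carries a methyl group and one hydrogen, N8 bears the formal positive charge, and N1, at the end of the chain, bears the formal negative charge. Its partner is the imine `C/[N:9]=[CH:6]/CCC#N`, where N9 carries a methyl group and C6 carries one hydrogen and a two-carbon chain ending in the cyano group. Which atoms meet? C5 meets C6, and the terminal N1 meets N9. What do you have on the right? The product `C[C@@H:5]1[N:8]=[N:1][N:9](C)[C@@H:6]1CCC#N` has a ring of five atoms, C5, N8, N1, N9 and C6, and carries no formal charges. C5 and C6 are drawn there as stereocentres. All barriers rest on electronic energies from B3LYP-D3(BJ)/def2-SVP; no structure was relaxed in a solvent model: each such model acts on the gas-phase geometries as they are; each barrier stands above the separated molecules. This step has a barrier of 15.2 kcal/mol in a conductor-like polarizable continuum model of acetonitrile and one of 14.8 kcal/mol in the SMD (solvation model based on density) continuum model of acetonitrile; that makes a shift of -0.4 kcal/mol. Looking at all 65 counted steps of this class, the same change of model shifts the barrier by -0.9 kcal/mol in the median, and by -1.5 kcal/mol to -0.4 kcal/mol in eight of ten; this step is one of the counted; it lies at the upper edge of that span. Where a further step of this class comes in, the barrier in the conductor-like model of acetonitrile less 0.9 kcal/mol serves as the estimate of the one in the SMD model of acetonitrile, in most cases within 0.6 kcal/mol (so far does the span reach from its median); that margin is on the change of model alone; at 0.6 kcal/mol the margin is over half of the median's 0.9 kcal/mol: the rule says which way the barrier shifts rather than how far. Carried out on this step, the rule gives 15.2 kcal/mol less 0.9 kcal/mol, that is 14.3 kcal/mol; in the SMD model of acetonitrile the calculation finds 14.8 kcal/mol; the two lie 0.5 kcal/mol apart, inside the margin; the barrier in the conductor-like model of acetonitrile, left as it is, lies 0.4 kcal/mol from the value computed in the SMD model of acetonitrile: nearer than the rule's estimate.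

How often such an estimate holds was counted on some computed cases of the class; for further cases it may hold less often.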